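`Fc1ccc([C:1]#[N+:9][CH2-:6])cc1.c1csc([C:2]#[CH:3])c1`

Both reactions share one partner, `Fc1ccc([C:1]#[N+:9][CH2-:6])cc1`, in which a fluorophenyl ring sits on C1, N9 stands between C1 and the methylene end C6, N9 carries the positive formal charge and C6 the negative one. Both also share the same kind of second partner, a terminal alkyne whose outer carbon C3 bears hydrogen and whose inner carbon C2 bears a substituent. The two reactions are drawn as `Fc1ccc([C:1]#[N+:9][CH2-:6])cc1.c1csc([C:2]#[CH:3])c1>>Fc1ccc([C:1]2=[N:9][CH2:6][C:2](c3cccs3)=[CH:3]2)cc1` and `Fc1ccc([C:1]#[N+:9][CH2-:6])cc1.COC[C:2]#[CH:3]>>COC[C:2]1=[CH:3][C:1](c2ccc(F)cc2)=[N:9][CH2:6]1`. Two bonds form in each, C1-C3 and C6-C2. Each product holds a five-membered ring. C3-C2, triple in the alkyne, is drawn double in the product, and C1-N9 likewise goes from triple to double.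

The one change is the group on C2: a 2-thienyl ring in `c1csc([C:2]#[CH:3])c1` and a methoxymethyl chain in `COC[C:2]#[CH:3]`, whose oxygen stands one carbon away from C2. The group therefore sits directly on an atom that gains a bond. Its neighbour C3 gains a bond as well and carries only hydrogen. What does this exchange do to the barrier, and what happens to each new bond at the transition state?

Unless the sentence names something else, read every energy as electronic energy at ωB97M-V/def2-TZVP on geometries from B3LYP-D3(BJ)/def2-SVP in the gas phase and every barrier as measured from the separated molecules. In the calculation, going from the methoxymethyl member to the 2-thienyl member raises the barrier in electronic energy above the separated molecules at ωB97M-V/def2-TZVP//B3LYP-D3(BJ)/def2-SVP in the gas phase by 1.6 kcal/mol, from 7.2 kcal/mol to 8.8 kcal/mol.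

The bond to ask about next is C6-C2, the one that ends on the carbon bearing the varied group. C6-C2 at the transition state of the 2-thienyl member, 2.62 Å, is longer than that bond at the transition state of the methoxymethyl member, 2.55 Å. The other new bond, C1-C3, ends on the carbon with only hydrogen. C1-C3 at the transition state of the 2-thienyl member, 2.35 Å, is shorter than that bond at the transition state of the methoxymethyl member, 2.43 Å. Inside each member, the two distances stand as follows: C1-C3 at the transition state of the methoxymethyl member, 2.43 Å, is shorter than C6-C2, 2.55 Å, and C1-C3 at the transition state of the 2-thienyl member, 2.35 Å, is shorter than C6-C2, 2.62 Å.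

Bond orders are Wiberg bond orders in the IAO basis, at B3LYP-D3(BJ)/def2-SVP. On that measure, how far have the two new bonds come? The mean share of their change in bond order that the two forming bonds have made at the transition state of the methoxymethyl member, 18%, and that at the transition state of the 2-thienyl member, 19%, are about the same. The transition state is early in both members. Within the methoxymethyl member the two bonds can be compared directly: at the transition state of the methoxymethyl member, C1-C3 and C6-C2 are about equally far along. How evenly do the two bonds change in each member? The synchronicity at the transition state of the methoxymethyl member, 0.99, is larger than that at the transition state of the 2-thienyl member, 0.85.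

Where does the step end? The reaction energy in electronic energy between the separate, relaxed molecules of the two sides at ωB97M-V/def2-TZVP//B3LYP-D3(BJ)/def2-SVP in the gas phase for the methoxymethyl member, -97.7 kcal/mol, and that for the 2-thienyl member, -98.1 kcal/mol, are about the same. A second pair of barriers completes the energies. The barrier in electronic energy above the separated molecules at B3LYP-D3(BJ)/def2-SVP in the gas phase for the methoxymethyl member, 4.3 kcal/mol, and that for the 2-thienyl member, 5.1 kcal/mol, are about the same.

Does the length of C6-C2 at the transition state go along with the barrier here?

In this pair the lower barrier in electronic energy above the separated molecules at ωB97M-V/def2-TZVP//B3LYP-D3(BJ)/def2-SVP in the gas phase goes with the shorter C6-C2 distance at the transition state.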